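In `C[C:2](CC1OCCO1)([CH3:4])[N+:9](=[O:7])[O-:5]`, the atom C2 bears four groups: the nitro group through N9, the methyl group C4, a second methyl group, and a methylene group. That methylene carbon is joined to a five-membered ring holding two oxygen atoms. C2 itself carries no hydrogen. C4 carries the hydrogen H4, and N9 carries the oxygen atoms O5 and O7, with the positive formal charge drawn on N9 and the negative one on O5. H4 and N9 therefore start on neighbouring carbon atoms, C4 and C2.

The reaction as drawn is `C[C:2](CC1OCCO1)([CH3:4])[N+:9](=[O:7])[O-:5]>>C[C:2](CC1OCCO1)=[CH2:4].[N:9](=[O:7])[OH:5]`. Two bonds break, H4-C4 and C2-N9, and one forms, H4-O5. C4-C2 rises to a double bond. The five-membered ring stands unchanged on the product side in `[CH2:4]=[C:2](C)CC1OCCO1`, and the nitrogen leaves with both oxygen atoms and H4 in `O=NO`. The step drawn here, read from left to right, is a five-centre loss of nitrous acid from a nitroalkane.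

The saddle point and the minima on both sides were optimised at B3LYP-D3(BJ)/def2-SVP in the gas phase. Every further level is a single point on these same structures. Two questions are open. How high does this saddle point stand above the reactant, level by level? And how far apart do the two sides of the reaction lie at each level?

Here, energies are given in electronic energy at B3LYP-D3(BJ)/def2-SVP in the gas phase and a barrier is counted from the reactant at its lowest located minimum, unless something else is named. The optimised structures give a barrier of 43.3 kcal/mol at B3LYP-D3(BJ)/def2-SVP in the gas phase, in electronic energy, above the reactant at its lowest located minimum. The first single point yields a barrier of 45.0 kcal/mol at B3LYP/6-31G(d)//B3LYP-D3(BJ)/def2-SVP in the gas phase, in electronic energy, above the reactant at its lowest located minimum. Next comes a barrier of 51.4 kcal/mol at M06-2X/6-31G(d)//B3LYP-D3(BJ)/def2-SVP in the gas phase, in electronic energy, above the reactant at its lowest located minimum. The third single point, on the same structures again, yields a barrier of 47.7 kcal/mol at M06-2X/6-311+G(d,p)//B3LYP-D3(BJ)/def2-SVP in the gas phase, in electronic energy, above the reactant at its lowest located minimum.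

Now the two ends of the step. The optimised minima give a reaction energy of 28.5 kcal/mol at B3LYP-D3(BJ)/def2-SVP in the gas phase, in electronic energy, between the separate, relaxed molecules of the two sides. The first single point on them yields a reaction energy of 22.5 kcal/mol at B3LYP/6-31G(d)//B3LYP-D3(BJ)/def2-SVP in the gas phase, in electronic energy, between the separate, relaxed molecules of the two sides. The second yields a reaction energy of 30.7 kcal/mol at M06-2X/6-31G(d)//B3LYP-D3(BJ)/def2-SVP in the gas phase, in electronic energy, between the separate, relaxed molecules of the two sides. The third yields a reaction energy of 26.6 kcal/mol at M06-2X/6-311+G(d,p)//B3LYP-D3(BJ)/def2-SVP in the gas phase, in electronic energy, between the separate, relaxed molecules of the two sides.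

What separates each single-point barrier from the barrier at the level of the geometry? With B3LYP-D3(BJ)/def2-SVP as the reference, B3LYP/6-31G(d)//B3LYP-D3(BJ)/def2-SVP gives a barrier, counted from the reactant at its lowest located minimum, that is 1.7 kcal/mol higher, in electronic energy in the gas phase. Then, with B3LYP-D3(BJ)/def2-SVP as the reference, M06-2X/6-31G(d)//B3LYP-D3(BJ)/def2-SVP gives a barrier, counted from the reactant at its lowest located minimum, that is 8.1 kcal/mol higher, in electronic energy in the gas phase. Last, with B3LYP-D3(BJ)/def2-SVP as the reference, M06-2X/6-311+G(d,p)//B3LYP-D3(BJ)/def2-SVP gives a barrier, counted from the reactant at its lowest located minimum, that is 4.4 kcal/mol higher, in electronic energy in the gas phase.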